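Two groups sit on the reacting atoms of the molecules in `C=C[CH:6]=[C:2]=O.CCO[CH:5]=[CH2:4]>>C=C[C@H:6]1[C:2](=O)[CH2:4][C@@H:5]1OCC`: a vinyl group on C6 of the ketene and an ethoxy group on C5 of the alkene. The step drawn here, read from left to right, is a [2+2] cycloaddition of a ketene with an alkene to a cyclobutanone. In the ketene, C6 is doubly bonded to C2, and C2 is doubly bonded to an oxygen atom, so C2 carries no hydrogen and no carbon substituent. C6 bears one hydrogen beside the vinyl group, and the two carbons of that vinyl group keep their own double bond on both sides of the arrow. In the alkene, C4-C5 is the double bond. C5 bears one hydrogen and the oxygen of the ethoxy group, so that oxygen is joined directly to a reacting atom. C4 is a methylene end with two hydrogens and nothing else. The ethyl part hangs on the oxygen and is drawn unchanged.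

Two bonds form between the molecules. C6-C5 joins the vinyl-bearing carbon of the ketene to the ethoxy-bearing carbon of the alkene, and C2-C4 joins the central ketene carbon to the methylene end. C6-C2 drops to a single bond, and C4-C5 drops to a single bond. As drawn, no bond breaks and no hydrogen changes its carbon.

Joined this way, C6, C2, C4 and C5 make a new four-membered ring: C2 is now a ketone carbon flanked by C6, with its vinyl group, and by C4, a ring methylene, while C5 holds the ethoxy group next to C6. The drawing fixes the configuration at C6 and C5, the two new stereocentres of the product.

Both barriers count from the separated molecules, at B3LYP-D3(BJ)/def2-SVP in the gas phase, with geometries and harmonic frequencies of that level; in this class two molecules meet at the saddle point. Added here is the change in zero-point energy, the energy that a molecule's vibrations keep even at absolute zero. The barrier goes from 10.0 kcal/mol in electronic energy to 11.5 kcal/mol with zero-point energy: by +1.5 kcal/mol. 86 reactions of the class are counted: their median correction is +1.4 kcal/mol, and four of five run from +0.9 kcal/mol to +1.9 kcal/mol. Among these reactions a correction of +1.4 kcal/mol brought the electronic barrier to the one with zero-point energy, within a margin of 0.5 kcal/mol, in at least four cases in five. For this reaction the sum is 11.4 kcal/mol, the computed barrier 11.5 kcal/mol: a gap of 0.1 kcal/mol, inside the margin.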